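Notes to self on `Fc1ccc([N:2]=[N+:8]=[N-:9])cc1.c1coc([C:1]#[CH:7])c1>>Fc1ccc(-[n:2]2[n:8][n:9][c:1](-c3ccco3)[cH:7]2)cc1`.

The forecaster thought of the bending first. Both linear units would have to bend, and the triple bond should lose much of its pi character before the new bonds gain strength.

As drawn, from left to right, this step is a 1,3-dipolar cycloaddition of an azide to an alkyne. Partner A is `[N-:9]=[N+:8]=[N:2]c1ccc(F)cc1`, which bears N2, N8 and N9, and partner B is `[CH:7]#[C:1]c1ccco1`, which bears C1 and C7.

Reading the drawing: N2 carries the fluorophenyl ring, N9 is the free end of the azide chain, C1 carries the furan ring, and C7 is the terminal carbon with its hydrogen. Two bonds form, N2-C7 and N9-C1. C7 is joined to C1 by the triple bond, so both carbons end up in the new ring. The product is drawn with a five-membered ring of three nitrogens and two carbons.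

Back to the forecaster's line of thought. It reasoned that the furan ring on C1 would polarize the triple bond. It thought that C7 would then be the more electrophilic end of the alkyne. It mistook N9 for the more nucleophilic azide end, which is really the substituted nitrogen N2, and thought that N9 should approach C1 only modestly. The forecaster concluded that the step would be near-synchronous with a slight skew. From that skew and from the bending the forecaster inferred a figure for the barrier above the complex.

The same skew was thought to favour the bond to the less substituted carbon. N2-C7 should then be the shorter forming bond. N9-C1 should be the longer one, strung between what the forecaster mistook for the two substituted ends, though N9 is the free end of the azide. The forecaster reasoned that the step would be strongly exothermic and would still need major distortion of both partners. It concluded that the transition state would be central.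

Now the calculation, structures to begin with. The saddle point has a single imaginary frequency of 389i cm-1. The path has a single stage, and along the path N9-C1 and N2-C7 change together.

On to the two new contacts. The optimised structure has N2-C7 at 2.18 Å at the transition state. The forecast of 2.15 Å for N2-C7 is 0.03 Å shorter than the calculated value and counts as a hit. The partner contact comes out with N9-C1 at 2.22 Å. The forecast of 2.30 Å for N9-C1 is 0.08 Å longer than the calculated value and counts as a hit. The path ends with N2-C7 at 1.36 Å at the product end of the path and N9-C1 at 1.37 Å.

How far have the bonds come at the saddle point? The charges are IAO charges and the bond orders are of Wiberg's kind, in the IAO basis, at B3LYP-D3(BJ)/def2-SVP. The structure shows N2-C7 with a bond order of 0.28 at the transition state and N9-C1 with a bond order of 0.28. Inside the partners it has N8-N9 with a bond order of 2.14 and C7-C1 with a bond order of 2.44. N2-C7 has made 22% of its change in bond order, and N9-C1 has made 21% of its change in bond order. On average the two forming bonds stand at 22% of their change in bond order. As for the look of the transition state, the blind forecast that the transition state would be central does not hold: the transition state is early. At the transition state, N2-C7 and N9-C1 are about equally far along, with a synchronicity of 0.98 at the transition state.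

Energies next. Unless the sentence names something else, read every energy as electronic energy at PBE0-D3(BJ)/def2-TZVP on geometries from B3LYP-D3(BJ)/def2-SVP in the gas phase and every barrier as measured from the complex of the two partners. The step as a whole comes with a -72.5 kcal/mol reaction energy in electronic energy between the minima at the two ends of the path at PBE0-D3(BJ)/def2-TZVP//B3LYP-D3(BJ)/def2-SVP in the gas phase.

What about the frontier orbitals of the two partners? The gap from the HOMO of partner B to the LUMO of partner A at B3LYP-D3(BJ)/def2-SVP, 5.0 eV, is smaller than the gap from the HOMO of partner A to the LUMO of partner B at B3LYP-D3(BJ)/def2-SVP, 5.5 eV.

Then the cost of reaching the saddle point, split by partner. Here the 17.4 kcal/mol of electronic energy to distort partner A, the 8.4 kcal/mol of electronic energy to distort partner B and the electronic interaction energy of -12.6 kcal/mol between them add up to the barrier of 13.2 kcal/mol in electronic energy above the separated molecules at B3LYP-D3(BJ)/def2-SVP in the gas phase. The electronic distortion energy of partner B at B3LYP-D3(BJ)/def2-SVP in the gas phase, 8.4 kcal/mol, is smaller than that of partner A, 17.4 kcal/mol.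

Last comes a barrier that comes to 19.8 kcal/mol in electronic energy above the complex of the two partners at PBE0-D3(BJ)/def2-TZVP//B3LYP-D3(BJ)/def2-SVP in the gas phase. The blind forecast of 24.0 kcal/mol for the barrier in electronic energy above the complex of the two partners at PBE0-D3(BJ)/def2-TZVP//B3LYP-D3(BJ)/def2-SVP in the gas phase lies 4.2 kcal/mol over the calculated value.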